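A: Start with what sits on the reacting atoms in `CC(=O)O[C:8](/[CH:4]=[CH:7]/CCC[CH:2]=[CH2:6])=[CH2:5]>>CC(=O)O[C:8]1=[CH:4][C@H:7]2CCC[C@H:2]2[CH2:6][CH2:5]1`. C8 carries the ester oxygen and ends in the methylene C5. C4 and C7 each bear one hydrogen. From C7 a chain of three methylene groups runs to C2, whose double bond ends in the methylene C6.

B: Which bonds change?

A: C7-C2 forms and C5-C6 forms. C4-C8 rises to a double bond. C7-C4 drops to a single bond, C8-C5 drops to a single bond, and C2-C6 drops to a single bond. The product carries a five-membered ring fused to a six-membered ring, and the ester group stays on the ring double bond.

As drawn, from left to right, this step is an intramolecular Diels-Alder reaction.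

B: What would one expect from the structures alone?

A: The forecaster reasoned that the ester oxygen should push mild electron density into the diene and lower the barrier a little. It thought the alkene at the chain end would stay unactivated and that help should come from the tether. It expected the cost of folding that tether to offset part of this help. It reasoned that trading two pi bonds for two single bonds should be strongly downhill. It expected the new bicyclic skeleton and the lost conjugation to temper that.

B: How high is the barrier?

A: Unless something else is named, an energy here is an electronic energy at ωB97M-V/def2-TZVP on geometries from B3LYP-D3(BJ)/def2-SVP in the gas phase, and a barrier is counted from the reactant at its lowest located minimum. The calculation finds a 25.1 kcal/mol barrier in electronic energy above the reactant at its lowest located minimum at ωB97M-V/def2-TZVP//B3LYP-D3(BJ)/def2-SVP in the gas phase. The blind forecast of 25.0 kcal/mol for the barrier in electronic energy above the reactant at its lowest located minimum at ωB97M-V/def2-TZVP//B3LYP-D3(BJ)/def2-SVP in the gas phase lies 0.1 kcal/mol under the calculated value and counts as a hit.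

B: From where else can the count start?

A: The path itself offers a 23.7 kcal/mol barrier in electronic energy above the minimum at the reactant end of the path at ωB97M-V/def2-TZVP//B3LYP-D3(BJ)/def2-SVP in the gas phase.

B: And at other levels?

A: On the geometries optimised at B3LYP-D3(BJ)/def2-SVP, the saddle point's and those of the minima on both sides, the barrier in electronic energy above the reactant at its lowest located minimum in the gas phase comes to 20.2 kcal/mol at B3LYP-D3(BJ)/def2-SVP, 22.8 kcal/mol at B3LYP-D3(BJ)/def2-TZVP, 23.9 kcal/mol at ωB97X-D/def2-SVP and 25.1 kcal/mol at ωB97M-V/def2-TZVP.

B: What does each shift come to beside the geometry's own level?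

A: Set against B3LYP-D3(BJ)/def2-SVP, B3LYP-D3(BJ)/def2-TZVP//B3LYP-D3(BJ)/def2-SVP raises the barrier, counted from the reactant at its lowest located minimum, by 2.6 kcal/mol, both in electronic energy in the gas phase. In the same way, set against B3LYP-D3(BJ)/def2-SVP, ωB97X-D/def2-SVP//B3LYP-D3(BJ)/def2-SVP raises the barrier, counted from the reactant at its lowest located minimum, by 3.7 kcal/mol, both in electronic energy in the gas phase.

B: Where does the step lead?

A: To `CC(=O)OC1=C[C@H]2CCC[C@H]2CC1`. The step has a reaction energy in electronic energy between the minima at the two ends of the path at ωB97M-V/def2-TZVP//B3LYP-D3(BJ)/def2-SVP in the gas phase that comes to -42.0 kcal/mol. It also shows a reaction energy in electronic energy between the minima at the two ends of the path at B3LYP-D3(BJ)/def2-SVP in the gas phase that comes to -38.2 kcal/mol. The calculation adds a reaction energy in electronic energy between the separate, relaxed molecules of the two sides at ωB97M-V/def2-TZVP//B3LYP-D3(BJ)/def2-SVP in the gas phase that comes to -41.2 kcal/mol. The blind forecast of -38.0 kcal/mol for the reaction energy in electronic energy between the separate, relaxed molecules of the two sides at ωB97M-V/def2-TZVP//B3LYP-D3(BJ)/def2-SVP in the gas phase lies 3.2 kcal/mol over the calculated value.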